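The bonds that have to be broken in `CC(C)C[C@H]1C[C@@:3]2(C)[N:8]=[CH:5][C@@H:1]1[N:2]=[N:7]2>>CC(C)C[C@H]1C[C:3](C)=[N:8][CH:5]=[CH:1]1.[N:2]#[N:7]` are C3-N7 and N2-C1, and the drawing holds no new bond between atoms that were apart. As drawn, from left to right, this step is a retro-Diels-Alder loss of dinitrogen from the bicyclic adduct of an azine and an alkene.

The reactant is a bicyclic molecule of ten carbons and three nitrogens, and no atom in it carries a formal charge. Its bridgeheads are C3 and C1. Three bridges of two atoms each run between them: N7 and N2, joined by a double bond; N8 and C5, joined by another double bond; and a methylene group with a methine carbon beside it. Any two of these bridges make, with C3 and C1, a six-membered ring. The methylene group is bonded to C3, and the methine carbon is bonded to C1.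

The substituents are few. C3 bears a methyl group and no hydrogen; its other neighbours are N7, N8 and the methylene group. C1 bears one hydrogen; its other neighbours are N2, C5 and the methine carbon. C5 bears one hydrogen and stands between C1 and N8. The methine carbon bears an isobutyl group, which therefore stands next to C1 and is separated from C3 by the methylene group. As drawn, then, the two carbons that give up a nitrogen differ in this way: C3 has a methyl group where C1 has a hydrogen.

When C3-N7 and N2-C1 break, N2 and N7 depart as dinitrogen, `[N:2]#[N:7]`. N7-N2 is drawn double in the reactant and triple in dinitrogen. The six atoms C3, N8, C5, C1, the methine carbon and the methylene carbon stay behind as one six-membered ring, `C[C:3]1=[N:8][CH:5]=[CH:1][C@@H](CC(C)C)C1`. In that ring, C3-N8 rises to a double bond. C5-N8 drops to a single bond. C1-C5 rises to a double bond. The four atoms C3, N8, C5 and C1 thus stand in a row with two double bonds at its ends. The methyl group stays on C3, the isobutyl group stays on the methine carbon, and no hydrogen moves. The reactant is drawn with a defined configuration at C3, C1 and the methine carbon; in the product the methine carbon is the one stereocentre.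

A bond's progress is the share made of its change in Wiberg bond order from end to end of the path; the energies, electronic, in the gas phase, at B3LYP-D3(BJ)/def2-SVP, count from the minimum at the reactant end of the path. 7.3 kcal/mol up to the saddle point, -34.1 kcal/mol from end to end of the path. The saddle point has C3-N7 at 1.81 Å (bond order 0.56) and N2-C1 at 1.83 Å (bond order 0.57). There the two breaking bonds have come 39% of their way on the mean; in its class, 376 steps computed alike, the median is 39% and eight of ten lie between 36% and 42%: this step lies inside that span. Cut in two at their median reaction energy, -35.3 kcal/mol, these steps stand so: the more downhill half has its saddle points at a median of 38%, the other half at 39%: within a point of each other: in this class the two halves do not part; this step is of the less downhill half. Its class beside two others computed alike, in the order of their median reaction energies; each gives that median and the median of how far the bonds have come at the saddle points: this step's own class, 376 steps: -35.3 kcal/mol, 39%; 44 steps of the kind an uncatalysed four-centre hydrosilylation of carbon dioxide: -12.1 kcal/mol, 49%; 92 steps of the kind an uncatalysed transfer of two hydrogens from an alcohol to an imine: +4.0 kcal/mol, 51%. Within 3 points of the median of this step's class: there lie eight of ten or more of its steps, and so much a next step of the class has to allow for.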